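`Fc1ccc(/[CH:3]=[S+:2]/[O-:9])cc1.CS[CH:8]=[CH2:1]`

A ring of five atoms carries every bond change at the saddle point of this step: C3, S2 and O9 from one molecule, C1 and C8 from the other. As drawn, the reaction is `Fc1ccc(/[CH:3]=[S+:2]/[O-:9])cc1.CS[CH:8]=[CH2:1]>>CS[C@@H:8]1[C@H:3](c2ccc(F)cc2)[S:2][O:9][CH2:1]1`. As drawn, from left to right, this step is a 1,3-dipolar cycloaddition of a sulfine (a thiocarbonyl oxide) to an alkene.

The sulfine is `Fc1ccc(/[CH:3]=[S+:2]/[O-:9])cc1`. Its three reacting atoms form a chain: C3 is double-bonded to S2, and S2 is single-bonded to O9, with a formal plus charge drawn on S2 and a formal minus charge on O9. C3 carries one hydrogen and a phenyl ring, and that ring has a fluorine at the para position, opposite the point where it joins C3. S2 bears no other group, and O9 is a terminal oxygen.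

The alkene is `CS[CH:8]=[CH2:1]`, methyl vinyl sulfide. Its reacting atoms are C8 and C1, joined by a double bond. C1 is a methylene end with two hydrogens. C8 carries one hydrogen and a sulfur atom, and that sulfur carries a methyl group. This sulfur is a different atom from S2, and none of its bonds changes as drawn.

The product is `CS[C@@H:8]1[C@H:3](c2ccc(F)cc2)[S:2][O:9][CH2:1]1`. Read round its ring, the atoms run C3, S2, O9, C1, C8 and back to C3. This is a saturated five-membered ring with a sulfur and an oxygen as neighbours.

Two bonds form, C3-C8 and O9-C1. The new C3-C8 bond joins the aryl-bearing carbon of the sulfine to the sulfur-bearing carbon of the alkene. The new O9-C1 bond joins the oxygen end of the sulfine to the methylene end of the alkene. C3-S2 drops to a single bond, and C8-C1 drops to a single bond. The O9-S2 bond is drawn single on both sides of the arrow, and the product shows no formal charge on S2 or O9. In the product the fluorinated ring stands on C3 and the methyl sulfide group on C8, two neighbouring ring carbons, and both of these carbons are stereocentres as drawn. The shape of the transition state is endo. How far have C3-C8 and O9-C1 come at the saddle point?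

Counted from the complex of the two partners, the energies are electronic, at B3LYP-D3(BJ)/def2-SVP in the gas phase; how far a bond has come is measured by the share made of its change in Wiberg bond order from end to end of the path. 15.7 kcal/mol is the barrier, -29.6 kcal/mol the reaction energy. The saddle point has C3-C8 at 2.35 Å (bond order 0.31) and O9-C1 at 1.98 Å (bond order 0.43). There the two forming bonds have come 38% of their way on the mean; in its class, 299 steps computed alike, the median is 37% and eight of ten lie between 33% and 39%: this step lies at the upper edge of that span, within a point of its end. These steps split at their median reaction energy, -30.6 kcal/mol: the more downhill half has its saddle points at a median of 36%, the other half at 38%: in this class the bonds have come less far at the saddle points of the more downhill steps; this step is of the less downhill half. The 87 classes computed alike, cut in three by their median reaction energies: in the most downhill third (-107.9 kcal/mol to -31.5 kcal/mol) the classes' saddle points lie at a median of 27%, in the middle third at 39%, in the third at the uphill end (-9.5 kcal/mol to +39.7 kcal/mol) at 51%; this step's class, at -30.6 kcal/mol, is of the middle third; for related steps textbooks know this direction, the more downhill the earlier the saddle point, as the Hammond postulate. On a next step of this step's class allow for 4 points to either side of the class's median: eight of ten or more of its steps lie within that; less far the more downhill that next step is. The def2-SVP basis is too small for the bonds of oxidised sulfur. This step's barrier is better taken from ωB97M-V/def2-TZVP, which on the same geometries gives 24.3 kcal/mol. At ωB97M-V/def2-TZVP the median reaction energy for this step's class would be about -27 kcal/mol in place of -30.6 kcal/mol.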